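`CO[c:6]1[cH:9][cH:3]o[cH:8]1.CNC(=O)[CH:7]=[CH2:1]`

A methoxy group sits on C6 of the furan `CO[c:6]1[cH:9][cH:3]o[cH:8]1`, and C6 is the ring neighbour of C8. C8 and C3 are the two ring carbons bonded to oxygen, each bearing one hydrogen, and C9, with its hydrogen, lies between C3 and C6. In the acrylamide `CNC(=O)[CH:7]=[CH2:1]`, C7 bears a methylcarbamoyl group and one hydrogen, while C1 is an unsubstituted methylene end. The reaction as drawn is `CO[c:6]1[cH:9][cH:3]o[cH:8]1.CNC(=O)[CH:7]=[CH2:1]>>CNC(=O)[C@H:7]1[C@H:8]2O[C@H:3]([CH:9]=[C:6]2OC)[CH2:1]1`. As drawn, from left to right, this step is a Diels-Alder reaction. Two bonds form: C3-C1 joins one oxygen-bearing furan carbon to the methylene end, and C8-C7 joins the other to the carbon that carries the methylcarbamoyl group. C1-C7 drops to a single bond, as do C3-C9 and C6-C8, and C9-C6 rises to a double bond. In the product the oxygen bridges C3 and C8, each now a saturated carbon bearing one hydrogen, within a new carbocycle that runs through C3, C1, C7, C8, C6 and C9. Measured from the separated molecules, the two barriers share one level, B3LYP-D3(BJ)/def2-SVP in the gas phase, which also gave geometries and harmonic frequencies; in this class two molecules meet at the saddle point. The energy that vibrations keep at absolute zero, the zero-point energy, differs between starting point and saddle point: that difference is added to the electronic barrier. For this step the calculation gives 15.5 kcal/mol in electronic energy and 16.8 kcal/mol with zero-point energy: its correction is +1.3 kcal/mol. Counted over 3,922 of the class's steps, the correction has a median of +1.7 kcal/mol; the middle four fifths reach from +1.3 kcal/mol to +2.1 kcal/mol; the step told here lies at the lower end of that range. On a further step of the class add 1.7 kcal/mol to the electronic barrier and keep a margin of 0.4 kcal/mol: that held in at least four of five counted steps. This step's own sum, 17.2 kcal/mol, misses the computed 16.8 kcal/mol by 0.4 kcal/mol: inside the margin. The path computed for this step runs through the exo saddle point.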